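In `COc1ccc([C:6]2=[CH:5][CH2:4][O:8][S@@:3](=O)[CH2:9]2)cc1>>COc1ccc([C:6]([CH:5]=[CH2:4])=[CH2:9])cc1.O=[S:3]=[O:8]`, a para-methoxyphenyl group sits on C6, one end of the ring's C6-C5 double bond, and a single hydrogen sits on C5. C4 and C9 are both methylene carbons: C4 stands between C5 and O8, and C9 stands between C6 and S3. S3 bears an exocyclic oxygen, doubly bonded and without a label, and is a stereocentre as drawn. The step drawn here, read from left to right, is a retro-hetero-Diels-Alder loss of sulfur dioxide from a sultine to a diene.

The sultine is a six-membered ring of four carbons, one oxygen and one sulfur, read round in the sequence C6, C5, C4, O8, S3, C9. The aryl group stands outside this ring, and none of its atoms carries a label. Two single bonds of the ring are lost: C9-S3 breaks, and C4-O8 breaks. Three bonds gain order and one gives it up. C9-C6 rises to a double bond. C5-C4 rises to a double bond. O8-S3 rises to a double bond. C6-C5 drops to a single bond. At the saddle point the reacting atoms form a ring of six atoms, and the transition state is exo. Two molecules come out of the one. The diene has two new double bonds, and its C6 bears the aryl group. In sulfur dioxide, S3 bears O8 and the unlabelled oxygen, and the stereocentre is gone.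

Counted from the reactant at its lowest located minimum: electronic energies, gas phase, geometries from B3LYP-D3(BJ)/def2-SVP throughout. +4.5 kcal/mol: by so much this step's barrier moves from B3LYP-D3(BJ)/def2-SVP, 20.0 kcal/mol, to ωB97M-V/def2-TZVP, 24.5 kcal/mol. In its class, 78 steps computed alike, the same change comes to +5.6 kcal/mol in the median and to between +3.5 kcal/mol and +8.1 kcal/mol in eight of ten: this step lies inside that span. For a next step of this class computed alike: add the class's median to the barrier at B3LYP-D3(BJ)/def2-SVP and allow for 2.5 kcal/mol: so near the sum came to the barrier at ωB97M-V/def2-TZVP in eight of ten or more of these steps. For this step too the sum came within the allowance: 25.6 kcal/mol, 1.1 kcal/mol from its barrier at ωB97M-V/def2-TZVP.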